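Start with me at the reactant end of the path, where you have two separate molecules and every bond is as drawn on the left of this scheme: `C[C:4](C)=[C:7]=O.CO[C:6]#[C:8]C>>CO[C:6]1=[C:8](C)[C:4](C)(C)[C:7]1=O`. The step drawn here, read from left to right, is a [2+2] cycloaddition of a ketene with an alkyne to a cyclobutenone.

Read the left side atom by atom. In the ketene, C4 carries two methyl groups and a double bond to C7, and C7 carries a double bond to oxygen. In the alkyne, C6 carries the methoxy group through its oxygen, C8 carries one methyl group, and a triple bond joins C6 to C8.

Now read the right side. The product holds a four-membered ring. Walk around it and you pass C6, C8, C4 and C7, and then you are back at C6. Two bonds form. C4-C8 is the new bond between the carbon with the two methyl groups and the alkyne carbon with the one methyl group. C7-C6 is the new bond between the carbon that bears the ring oxygen substituent, the carbonyl carbon, and the carbon with the methoxy group. As drawn, C4-C7 drops to a single bond, and C6-C8 drops to a double bond inside the ring. The methoxy group stays on C6, and the two methyl groups stay on C4.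

You need two conventions for what comes next. Energies are given in electronic energy at B3LYP-D3(BJ)/def2-SVP in the gas phase, unless something else is named, and a barrier is counted from the complex of the two partners. By bond order is meant the Wiberg bond order in the IAO basis, by charge the IAO charge.

Keep your eye on the pairs C4 and C8, C7 and C6: at 2% of the stretch of the path in which the bonds change the electronic energy at B3LYP-D3(BJ)/def2-SVP in the gas phase is 12.7 kcal/mol above the complex of the two partners, with C4-C8 at 3.02 Å (bond order 0.01), C7-C6 at 2.33 Å (0.11).

Where does the transition state lie? The transition state lies at 17% of the stretch of the path in which the bonds change. How high is it? The calculation finds a barrier of 19.7 kcal/mol in electronic energy above the complex of the two partners at B3LYP-D3(BJ)/def2-SVP in the gas phase. Beside it stands a barrier of 24.0 kcal/mol in electronic energy above the complex of the two partners at ωB97M-V/def2-TZVP//B3LYP-D3(BJ)/def2-SVP in the gas phase.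

Of C7-C6 and C4-C8, which has come further at the transition state? At the transition state, C7-C6 is further along than C4-C8. And how far have the bond changes come there? Judged by how far the bond changes have come at the transition state, 29% on average (under 40% early, over 60% late), the transition state is early; the per cent of the stretch says where it lies on the way, which is another measure.

Do C4-C8 and C7-C6 form together or one after the other? Along the path C4-C8 lags behind C7-C6. Where does each of them reach the midpoint of its change? C7-C6 reaches half of its change at 18% of the stretch of the path in which the bonds change, and C4-C8 reaches half of its change at 66% of that stretch. The path has a single stage.

Look once more at C4-C8 and C7-C6: at 99% of the stretch of the path in which the bonds change the electronic energy at B3LYP-D3(BJ)/def2-SVP in the gas phase is 19.9 kcal/mol below the complex of the two partners, with C4-C8 at 1.68 Å (bond order 0.87), C7-C6 at 1.46 Å (1.00).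

The point at 99% of that stretch is not the path's end: its energy stands 31.7 kcal/mol above the minimum at the product end of the path. Over the whole step you get a reaction energy in electronic energy between the minima at the two ends of the path at B3LYP-D3(BJ)/def2-SVP in the gas phase that comes to -51.6 kcal/mol.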